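`CC[C:4](C)=[N+:3]=[N-:5].NC(=O)[CH:7]=[CH2:9]`

Question: how high is the barrier when C4-C7 and N5-C9 close a ring between a diazo compound and an acrylic amide, and what does the transition state look like?

The forecaster could see the two drawn molecules, the product, the list of bonds that change, and the method to be used. It could see no energy, no length and no bond order. As drawn, partner A is `CC[C:4](C)=[N+:3]=[N-:5]`, which bears N3, C4 and N5, and partner B is `[CH2:9]=[CH:7]C(N)=O`, which bears C7 and C9. C4 carries an ethyl and a methyl group and is joined to N3, which is joined to the terminal N5. C7 carries the amide group, and C9 is the methylene end of the alkene. In the product C4, N3, N5, C9 and C7 make up a five-membered ring, and C4 has four different neighbours there.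

The forecaster reasoned that the amide group would pull the empty orbital of the alkene down. It reasoned that the two alkyl groups on C4 would push the filled orbital of the diazo compound up, so that the barrier should stay small on these two counts. The forecaster thought that joining the two more substituted ends would add some cost, and it expected the barrier to be pushed up by that. The forecaster judged the carbon-carbon contact to be the stronger orbital overlap, so that C4-C7 should be the more developed bond. It expected N5-C9 to be the longer of the two at the saddle point. The forecaster argued that two sigma bonds made at the expense of two pi bonds should release much heat, so that the transition state should come early, with both new bonds still long.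

Now the calculation, beginning with geometry. The reacting atoms form a ring of five atoms at the saddle point, with the amide carbonyl group s-trans to the C7-C9 double bond, and the vibrational analysis there yields a single imaginary frequency of 393i cm-1. The optimised structure has C4-C7 measuring 2.29 Å at the transition state. On this length, the forecast of 2.30 Å for C4-C7 came out 0.01 Å too long, which counts as a hit. For reference, the ring bond ends up as C4-C7 measuring 1.56 Å at the product end of the path. The other contact appears as N5-C9 measuring 2.15 Å at the transition state. The forecast of 2.50 Å for N5-C9 came out 0.35 Å too long. That bond settles as N5-C9 measuring 1.49 Å at the product end of the path.

The motion along the reaction coordinate can be divided between the two contacts: of the stretching of the two forming bonds in the imaginary mode, C4-C7 makes up 50%.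

How far the bonds have come needs a convention: the charges are IAO charges and the bond orders are of Wiberg's kind, in the IAO basis, at B3LYP-D3(BJ)/def2-SVP. By that count C4-C7 stands at 33% of its change in bond order at the transition state, and N5-C9 stands at 36% of its change in bond order. In the calculation N5-C9 and C4-C7 are about equally far along at the transition state, and the analysis returns a synchronicity of 0.95 at the transition state. Along the whole course, the path has a single stage. Electron density also moves between the molecules: partner A has given up 0.16 e of charge at the transition state. The frontier orbitals belong beside this, for the gap from the HOMO of partner A to the LUMO of partner B at B3LYP-D3(BJ)/def2-SVP, 4.2 eV, is smaller than the gap from the HOMO of partner B to the LUMO of partner A at B3LYP-D3(BJ)/def2-SVP, 5.9 eV.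

Where the saddle point lies on the way from reactants to product: the blind forecast that the transition state would be early holds: the saddle point is early.

Energies come next, and their convention is stated once: what follows is enthalpy at ωB97M-V/def2-TZVP on geometries from B3LYP-D3(BJ)/def2-SVP in the gas phase wherever nothing else is named, with each barrier counted from the complex of the two partners. Splitting the climb into parts, the 18.3 kcal/mol of electronic energy to distort partner A, the 9.1 kcal/mol of electronic energy to distort partner B and the electronic interaction energy of -23.5 kcal/mol between them add up to the barrier of 3.9 kcal/mol in electronic energy above the separated molecules at B3LYP-D3(BJ)/def2-SVP in the gas phase. Between the ends of the path the calculation finds a -34.2 kcal/mol reaction energy in enthalpy between the minima at the two ends of the path at ωB97M-V/def2-TZVP//B3LYP-D3(BJ)/def2-SVP in the gas phase. The climb itself comes out as a 12.0 kcal/mol barrier in enthalpy above the complex of the two partners at ωB97M-V/def2-TZVP//B3LYP-D3(BJ)/def2-SVP in the gas phase. As to the height, the blind forecast of 15.0 kcal/mol for the barrier in enthalpy above the complex of the two partners at ωB97M-V/def2-TZVP//B3LYP-D3(BJ)/def2-SVP in the gas phase came out 3.0 kcal/mol too high.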